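`Cn1cc[n:4]c1.CC[C@H](C)[CH2:1][Cl:3]`

Two bonds to track: N4-C1 has to form and C1-Cl3 has to break. Those are the only two bonds that change in this step. The step as drawn, labels on the reacting atoms: `Cn1cc[n:4]c1.CC[C@H](C)[CH2:1][Cl:3]>>CC[C@H](C)[CH2:1][n+:4]1ccn(C)c1.[Cl-:3]`.

Left side, the ring reactant `Cn1cc[n:4]c1`: five ring atoms, two of them nitrogen and three of them carbon, with a methyl group on one nitrogen. The other ring nitrogen is N4, which carries no substituent as drawn, and it is the atom that ends up bonded to C1. The other reactant is `CC[C@H](C)[CH2:1][Cl:3]`. C1 is a methylene carbon holding Cl3, and its neighbour is the stereocentre, which carries a methyl group, an ethyl group and a hydrogen. The bonds of the stereocentre stay as drawn on both sides.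

On the right, `CC[C@H](C)[CH2:1][n+:4]1ccn(C)c1` has N4 joined to C1, and N4 carries a formal positive charge. The ring keeps its five atoms and its methyl group. Then there is `[Cl-:3]`, which is Cl3 on its own with a formal negative charge. Two neutral molecules stand on the left, a cation and an anion on the right.

The step drawn here, read from left to right, is a Menshutkin-type alkylation of an azine or azole at nitrogen by an alkyl halide.

Conventions for these notes come next. The level is B3LYP-D3(BJ)/ma-def2-SVP (with p functions on hydrogen) in a conductor-like polarizable continuum model of acetonitrile, the energies are given in electronic energy and a barrier is counted from the complex of the two partners, unless something else is named; the geometries were optimised in that medium too. By bond order is meant the Wiberg bond order in the IAO basis, by charge the IAO charge.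

Start with the atoms of N4-C1 and C1-Cl3. 4% into the stretch of the path in which the bonds change, the electronic energy at B3LYP-D3(BJ)/ma-def2-SVP (with p functions on hydrogen) in a conductor-like polarizable continuum model of acetonitrile stands at 12.6 kcal/mol above the complex of the two partners; N4-C1 is 2.63 Å long (bond order 0.04), C1-Cl3 is 1.94 Å long (0.86).

Where does the transition state lie? The transition state is reached at 37% of the stretch of the path in which the bonds change.

How far have the bond changes come there? Judged by how far the bond changes have come at the transition state, 36% on average (under 40% early, over 60% late), the transition state is early; the per cent of the stretch says where it lies on the way, which is another measure.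

How high is it? In the calculation the step has a barrier of 19.0 kcal/mol in electronic energy above the complex of the two partners at B3LYP-D3(BJ)/ma-def2-SVP (with p functions on hydrogen) in a conductor-like polarizable continuum model of acetonitrile. Beside it stands a barrier of 24.7 kcal/mol in electronic energy above the complex of the two partners at ωB97M-V/def2-TZVP//B3LYP-D3(BJ)/ma-def2-SVP (with p functions on hydrogen) in a conductor-like polarizable continuum model of acetonitrile.

The path runs in one stage.

Then back to N4-C1 and C1-Cl3, beyond the transition state. 73% into the stretch of the path in which the bonds change, the electronic energy at B3LYP-D3(BJ)/ma-def2-SVP (with p functions on hydrogen) in a conductor-like polarizable continuum model of acetonitrile stands at 6.2 kcal/mol above the complex of the two partners; N4-C1 is 1.90 Å long (bond order 0.67), C1-Cl3 is 2.72 Å long (0.10). Note that at 73% of that stretch the path is not yet at its end: the energy there lies 33.6 kcal/mol above the minimum at the product end of the path. The calculation gives a reaction energy of -27.4 kcal/mol in electronic energy between the minima at the two ends of the path at B3LYP-D3(BJ)/ma-def2-SVP (with p functions on hydrogen) in a conductor-like polarizable continuum model of acetonitrile. This step's reaction energy is better taken from ωB97M-V/def2-TZVP, which on the same geometries gives -19.7 kcal/mol.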